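`[CH3:9][OH:4].FC(F)[C:6](C1CCCC1)=[O:3]>>[CH2:9]=[O:4].FC(F)[C@@H:6](C1CCCC1)[OH:3]`

`[CH3:9][OH:4].COC(=O)c1ccc([C:6](C(F)F)=[O:3])cc1>>[CH2:9]=[O:4].COC(=O)c1ccc([C@H:6](C(F)F)[OH:3])cc1`

The two reactions drawn here belong to one class: read from left to right, each is an uncatalysed transfer of two hydrogens from an alcohol to a carbonyl group.

In the cyclopentyl member and the 4-(methoxycarbonyl)phenyl member alike, the alcohol is methanol, and the partner is a ketone whose carbonyl carbon C6 carries the carbonyl oxygen O3 and a difluoromethyl group. In methanol, carbon C9 holds H9 and oxygen O4 holds H4. The bond changes are the same in both reactions. H9 passes from carbon to carbon: H9-C9 breaks and H9-C6 forms. H4 passes from oxygen to oxygen: O4-H4 breaks and H4-O3 forms. As drawn, C9-O4 rises to a double bond and C6-O3 drops to a single bond.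

The one group that is changed is the remaining substituent on C6. In the cyclopentyl member it is a saturated five-membered carbon ring, bonded to C6 through one ring carbon. In the 4-(methoxycarbonyl)phenyl member it is a benzene ring, also bonded to C6 through one ring carbon, with a methyl ester on the ring carbon para to that position. In each member the group sits directly on C6, a reacting atom where a new bond forms.

Both reactions give formaldehyde from C9 and O4. The other product of each is a secondary alcohol, with the former H9 on C6 and the former H4 on O3, and with the difluoromethyl group and the member's own group still on C6.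

The zero of both barriers is the separated molecules; which barrier is the lower is said only for gaps over 1.0 kcal/mol; all barriers here are electronic energies in the gas phase; the energies at both levels rest on the geometries optimised at B3LYP-D3(BJ)/def2-SVP.

At B3LYP/def2-SVP one finds a barrier of 25.6 kcal/mol for the cyclopentyl member and of 26.2 kcal/mol for the 4-(methoxycarbonyl)phenyl member; at 0.6 kcal/mol apart the two are too close to call.

The cyclopentyl member comes to a barrier of 20.1 kcal/mol at B3LYP-D3(BJ)/def2-SVP, the 4-(methoxycarbonyl)phenyl member to one of 21.5 kcal/mol; the cyclopentyl member's is the lower by 1.4 kcal/mol.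

Going from B3LYP/def2-SVP to B3LYP-D3(BJ)/def2-SVP, the barrier of the cyclopentyl member moves by -5.5 kcal/mol, that of the 4-(methoxycarbonyl)phenyl member by -4.7 kcal/mol; taken as the 4-(methoxycarbonyl)phenyl member's barrier less the cyclopentyl member's, the gap is +0.6 kcal/mol at B3LYP/def2-SVP and +1.4 kcal/mol at B3LYP-D3(BJ)/def2-SVP, a move of 0.8 kcal/mol.

For the 250 pairs counted in this class, which 226 reactions make up, barriers move by 5.2 kcal/mol in the median, gaps by 0.6 kcal/mol, each taken without its sign; in eight of ten pairs the gap moves by 1.2 kcal/mol at most; of the 144 pairs whose gap is called at B3LYP/def2-SVP, the order is kept at B3LYP-D3(BJ)/def2-SVP by 111, turned round by none and too close to call for 33; this pair is one of those counted.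

Should a further pair of this class come up, what the gap is at B3LYP/def2-SVP serves as the estimate at B3LYP-D3(BJ)/def2-SVP, and 1.2 kcal/mol is what eight of ten keep within; against a gap's 0.6 kcal/mol, a barrier's own median move is 5.2 kcal/mol: twice as much or more; what is counted is how the change of level carries through a pair, not the error of either level.

For this pair the gap's move is 0.8 kcal/mol: within the 1.2 kcal/mol of eight in ten; at B3LYP/def2-SVP the two are too close to call; at B3LYP-D3(BJ)/def2-SVP the cyclopentyl member has the lower barrier.

How often such an estimate holds was counted on some computed cases of the class; for further cases it may hold less often.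

On the same geometries the more reliable ωB97M-V/def2-TZVP gives barriers of 29.8 kcal/mol for the cyclopentyl member and 30.6 kcal/mol for the 4-(methoxycarbonyl)phenyl member.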